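The forecaster's first thought went to one carbon of the benzene ring, the carbon that changes partners in `CC(=O)Oc1cccc[c:4]1[O:2]/[CH:6]=[N:9]/C>>CC(=O)Oc1cccc[c:4]1[N:9](C)[CH:6]=[O:2]`. The step drawn here, read from left to right, is a Chapman rearrangement. In the reactant C4 carries O2, and O2 is joined to C6, which is doubly bonded to N9, the nitrogen with the methyl group. In the product C4 carries N9, N9 keeps its methyl group and its link to C6, and C6 is the carbonyl carbon of the amide. The acetoxy group on the neighbouring ring carbon stays in place. C4-N9 forms and C4-O2 breaks, while O2-C6 rises to a double bond and C6-N9 drops to a single bond.

The forecaster pictured N9 attacking C4 from within the molecule. The forecaster reasoned that the ring would have to take up electron density at C4. It pictured C4, O2, C6 and N9 closing into a small ring at the saddle point. That ring should keep N9 from reaching C4 along an ideal line. It should likewise keep O2 from leaving along an ideal line, and both hindrances would push the barrier up. The forecaster judged that the substituents would give little help. The acetoxy group was thought to be too weak a withdrawing group to carry negative charge on the ring. The methyl group on N9 would make that nitrogen a reasonable nucleophile and nothing more. The forecaster assumed that the amide would be much more stable than the imidate. Such a strongly favourable step should by itself favour an earlier saddle point, but the forecaster concluded that the ring constraint would force a symmetric arrangement. It concluded that the transition state would be central, with C4-N9 and C4-O2 stretched to the same length.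

What follows is electronic energy at ωB97M-V/def2-TZVP on geometries from B3LYP-D3(BJ)/def2-SVP in the gas phase, with each barrier counted from the reactant at its lowest located minimum, wherever nothing else is named. On that footing the calculation arrives at a 44.1 kcal/mol barrier above the reactant at its lowest located minimum, in electronic energy at ωB97M-V/def2-TZVP//B3LYP-D3(BJ)/def2-SVP in the gas phase. The blind forecast of 37.0 kcal/mol for the barrier in electronic energy above the reactant at its lowest located minimum at ωB97M-V/def2-TZVP//B3LYP-D3(BJ)/def2-SVP in the gas phase turned out 7.1 kcal/mol too low. The whole step comes to a reaction energy that comes to -21.2 kcal/mol between the reactant and the product, each at its lowest located minimum, in electronic energy at ωB97M-V/def2-TZVP//B3LYP-D3(BJ)/def2-SVP in the gas phase.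

The path runs in one stage. Its saddle point has a single imaginary frequency of 631i cm-1. The bond to N9 runs from a C4-N9 distance of 1.42 Å at the product end of the path back to a C4-N9 distance of 1.84 Å at the transition state. The forecast of 1.95 Å for C4-N9 turned out 0.11 Å too long, which counts as a hit. The bond to O2 runs from a C4-O2 distance of 1.38 Å at the reactant end of the path to a C4-O2 distance of 1.72 Å at the transition state. For this departing oxygen, the forecast of 1.95 Å for C4-O2 turned out 0.23 Å too long. In the motion across the saddle, C4-N9 makes up 42% of the stretching of the two forming and breaking bonds in the imaginary mode, and C4-O2 makes up 58% of the stretching of the two forming and breaking bonds in the imaginary mode.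

How far have the bonds come at that point? The charges are IAO charges and the bond orders are of Wiberg's kind, in the IAO basis, at B3LYP-D3(BJ)/def2-SVP. The nitrogen carries a charge of -0.32 e on N9 at the reactant end of the path and a charge of -0.21 e on N9 at the transition state. The oxygen carries a charge of -0.30 e on O2 at the reactant end of the path and a charge of -0.38 e on O2 at the transition state. Around C4 the optimised structure has C4-N9 with a bond order of 0.50 and C4-O2 with a bond order of 0.56. Around C6 it has O2-C6 with a bond order of 1.30 and C6-N9 with a bond order of 1.61. C4-N9 has made 50% of its change in bond order, and C4-O2 has made 42% of its change in bond order. On average the two forming and breaking bonds stand at 46% of their change in bond order. The blind forecast that the transition state would be central holds: the transition state is central.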